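Methyl groups and a pyridine ring are the substituents of the reactant `C[C:2]1=[CH:4][C:6](=O)[C@@:3]1(C)c1ccncc1`, and all of them stand on reacting atoms. C2 bears one methyl group. C3 bears the other methyl group and the pyridine ring, which is joined through the ring carbon opposite its nitrogen. C3 is thus a quaternary carbon and, as drawn, a stereocentre. C4 bears a single hydrogen as its only substituent. C6 bears the carbonyl oxygen.

How are these atoms linked? The reactant has a four-membered carbocycle with one carbon-carbon double bond and one ketone carbonyl in it. Going round it, C2 is double-bonded to C4, C4 is singly bonded to C6, C6 is singly bonded to C3, and C3 is singly bonded to C2. The carbonyl carbon C6 therefore has C3, the carbon with the pyridine ring, as one neighbour and C4 as the other. The methyl-bearing C2 is the other neighbour of C3.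

What stands at the other end of the arrow? The product `C/[C:2]([CH:4]=[C:6]=O)=[C:3](\C)c1ccncc1` is an open chain. C2 and C3 are joined by a double bond, C2 is singly bonded to C4, and C4 is double-bonded to C6, which is double-bonded to the oxygen.

The step drawn here, read from left to right, is an electrocyclic ring opening of a cyclobutenone to a vinylketene.

Which bonds change? One bond breaks: C6-C3, the ring bond between the carbonyl carbon and the carbon with the pyridine ring. The other three changes are changes of order between atoms that are already joined. C6-C4 rises to a double bond. C2-C3 rises to a double bond. C4-C2 drops to a single bond.

And the groups? Each keeps its place. The methyl group remains on C2, the second methyl group and the pyridine ring remain on C3, and the hydrogen remains on C4. The pyridine ring has no bond on the list of changes, and it is drawn alike on both sides. C3 is a stereocentre only in the reactant; in the product it is a carbon of the double bond to C2.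

How far a bond has come means the share that it has made of its change in Wiberg bond order between the path's two ends; energies are electronic, at B3LYP-D3(BJ)/def2-SVP, in the gas phase, counted from the minimum at the reactant end of the path. The barrier comes to 24.6 kcal/mol, the reaction energy to -0.3 kcal/mol. The saddle point in numbers: C6-C3 2.15 Å (bond order 0.36).

The 632 steps of its class, computed alike, have a median of 59% for how far the breaking bond has come at the saddle point, and eight of ten lie between 56% and 63%; here it is 62%: this step lies at the upper edge of that span, within a point of its end. Cut in two at their median reaction energy, -1.5 kcal/mol, these steps part so: the half with the lower reaction energies has its saddle points at a median of 58%, the other half at 60%: in this class the bonds have come less far at the saddle points of the steps with the lower reaction energies; this step is of the half with the higher reaction energies. Taken class by class, 87 classes computed alike: the classes' saddle points lie at a median of 27% in the third with the most downhill median reaction energies (-107.9 kcal/mol to -31.5 kcal/mol), 39% in the middle third, 51% in the third at the uphill end (-9.5 kcal/mol to +39.7 kcal/mol); this step's class, at -1.5 kcal/mol, belongs to the last third; for related steps textbooks know this direction, the more downhill the earlier the saddle point, as the Hammond postulate. Eight of ten or more of the steps of this step's class keep within 4 points of its median; allow for as much on a next step of the class; less far the lower that next step's reaction energy.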